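`Br[C:2]([CH:8]=[CH2:1])=[CH2:6].COC(=O)[C:5](Br)=[CH2:7]`

Student: If a paper quotes one barrier for this cycloaddition, how much does that number depend on the level it was taken at?

Tutor: Start with the ring in which the bonds change. At the saddle point the reacting atoms C1, C8, C2, C6, C7 and C5 form a ring of six atoms. The diene `Br[C:2]([CH:8]=[CH2:1])=[CH2:6]` brings four of them in an s-cis arrangement, and the alkene `COC(=O)[C:5](Br)=[CH2:7]` brings C5 and C7; the approach is endo. Read the whole step as `Br[C:2]([CH:8]=[CH2:1])=[CH2:6].COC(=O)[C:5](Br)=[CH2:7]>>COC(=O)[C@:5]1(Br)[CH2:1][CH:8]=[C:2](Br)[CH2:6][CH2:7]1`. Two bonds form: C1-C5 is a new bond, and C6-C7 is a new bond. Inside the diene, C8-C2 rises to a double bond, while C1-C8 drops to a single bond and C2-C6 drops to a single bond. In the alkene, C5-C7 drops to a single bond. C5 carries a bromine and the ester group, C2 carries the other bromine, and the product `COC(=O)[C@]1(Br)CC=C(Br)CC1` is a cyclohexene.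

The saddle point and the minima on both sides were optimised at B3LYP-D3(BJ)/def2-SVP; every other level is a single point on those same structures. Now your question splits into smaller ones. What does the dispersion term do to the height of this barrier? What does the change to each of the two other levels do? And how high is the barrier at each level?

A convention is needed before any energy: unless something else is named, an energy here is an electronic energy at B3LYP-D3(BJ)/def2-SVP in the gas phase, and a barrier is counted from the separated molecules.

Take the dispersion term as the opening item: at B3LYP-D3(BJ)/def2-SVP, in electronic energy, the D3(BJ) dispersion term lowers the barrier, counted from the separated molecules, by 10.3 kcal/mol. Next comes the level with another functional and another basis set: in electronic energy in the gas phase, the change from B3LYP-D3(BJ)/def2-SVP to PBE0-D3(BJ)/def2-TZVP//B3LYP-D3(BJ)/def2-SVP raises the barrier, counted from the separated molecules, by 1.2 kcal/mol. Then the remaining one: in electronic energy in the gas phase, the change from B3LYP-D3(BJ)/def2-SVP to ωB97M-V/def2-TZVP//B3LYP-D3(BJ)/def2-SVP raises the barrier, counted from the separated molecules, by 7.5 kcal/mol.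

With the shifts told, the barriers themselves can stand side by side in that order of levels: with the saddle point and the minima on both sides kept as optimised at B3LYP-D3(BJ)/def2-SVP, the barrier in electronic energy above the separated molecules in the gas phase comes to 8.7 kcal/mol at B3LYP-D3(BJ)/def2-SVP, 19.0 kcal/mol at B3LYP/def2-SVP, 9.9 kcal/mol at PBE0-D3(BJ)/def2-TZVP and 16.3 kcal/mol at ωB97M-V/def2-TZVP.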